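Start with what the drawing can vouch for. In `C[C:2]#[N+:1][CH2-:3].C[C:9](C)=[CH:5]C(F)(F)F>>C[C:2]1=[N:1][CH2:3][C@H:5](C(F)(F)F)[C:9]1(C)C` the atoms C2 and C3 of `[CH2-:3][N+:1]#[C:2]C` meet the two carbons of the alkene `C[C:9](C)=[CH:5]C(F)(F)F`. C2-C9 forms and C3-C5 forms. The product `C[C:2]1=[N:1][CH2:3][C@H:5](C(F)(F)F)[C:9]1(C)C` holds a five-membered ring. C9 bears two methyl groups, and C5 bears one hydrogen and the trifluoromethyl group. The other member swaps that group for nitro: its alkene is `C[C:9](C)=[CH:5][N+](=O)[O-]` and its product is `C[C:2]1=[N:1][CH2:3][C@@H:5]([N+](=O)[O-])[C:9]1(C)C`. The change sits directly on C5, an atom that gains a bond.

What could a swap of this kind do to the barrier? From the structures one would expect the nitro group to pull the empty orbital of the alkene down sharply, and it should also pass the charge developing on C5 on to its oxygens. The forecaster reasoned that the trifluoromethyl group would withdraw through the bonds alone and would take up no such charge. It expected the nitro member to have the lower barrier, and it guessed a size for the gap.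

Unless something else is named, an energy here is an electronic energy at ωB97M-V/def2-TZVP on geometries from B3LYP-D3(BJ)/def2-SVP in the gas phase and a barrier is counted from the separated molecules. On the direction of the effect, the blind forecast that the nitro member would have the lower barrier holds: the barrier in electronic energy above the separated molecules at ωB97M-V/def2-TZVP//B3LYP-D3(BJ)/def2-SVP in the gas phase for the nitro member, 0.9 kcal/mol, is lower than that for the trifluoromethyl member, 4.0 kcal/mol. The blind forecast of 9.0 kcal/mol for the gap by which the nitro member would lie below the other, both barriers taken in electronic energy above the separated molecules at ωB97M-V/def2-TZVP//B3LYP-D3(BJ)/def2-SVP in the gas phase, came out 5.9 kcal/mol too large. Stated from one member to the other, the barrier in electronic energy above the separated molecules at ωB97M-V/def2-TZVP//B3LYP-D3(BJ)/def2-SVP in the gas phase of the nitro member lies 3.1 kcal/mol below that of the trifluoromethyl member.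

Is an energy gap enough? It says nothing of the structures at the saddle points, and those have to be looked at bond by bond. The varied group stands on C5. The bond to ask about next is C3-C5. How long is it in each member? C3-C5 at the transition state of the nitro member, 2.76 Å, is longer than that bond at the transition state of the trifluoromethyl member, 2.61 Å. And what of C2-C9, which forms at the other alkene carbon? C2-C9 at the transition state of the nitro member, 2.28 Å, is shorter than that bond at the transition state of the trifluoromethyl member, 2.36 Å.

Lengths need a second measure beside them. The bond orders are of Wiberg's kind, in the IAO basis, at B3LYP-D3(BJ)/def2-SVP. How much of the change in bond order is done at the saddle point? The mean share of their change in bond order that the two forming bonds have made at the transition state of the trifluoromethyl member, 22%, and that at the transition state of the nitro member, 21%, are about the same, and the transition state is early in both members. Which bond is further along in the nitro member? At the transition state of the nitro member, C3-C5 is less advanced than C2-C9. How evenly do the two bonds change? The synchronicity at the transition state of the trifluoromethyl member, 0.88, is larger than that at the transition state of the nitro member, 0.63.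

Where does the step end? The reaction energy in electronic energy between the separate, relaxed molecules of the two sides at ωB97M-V/def2-TZVP//B3LYP-D3(BJ)/def2-SVP in the gas phase for the trifluoromethyl member, -78.4 kcal/mol, and that for the nitro member, -78.2 kcal/mol, are about the same. What does the level used for the geometries give for the barriers? The barrier in electronic energy above the separated molecules at B3LYP-D3(BJ)/def2-SVP in the gas phase for the nitro member, -2.3 kcal/mol, is lower than that for the trifluoromethyl member, 0.4 kcal/mol.

Does the C2-C9 distance at the transition state go along with the barrier in this pair?

In this pair the lower barrier in electronic energy above the separated molecules at ωB97M-V/def2-TZVP//B3LYP-D3(BJ)/def2-SVP in the gas phase goes with the shorter C2-C9 distance at the transition state.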